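`COc1cccc(-c2cc[c:8]([N+:6]#[C-:3])cc2)c1`

Ring carbon C8 carries an isocyano group through its nitrogen, N6, and the two ring positions next to C8 carry hydrogen, as drawn in `COc1cccc(-c2cc[c:8]([N+:6]#[C-:3])cc2)c1>>COc1cccc(-c2cc[c:8]([C:3]#[N:6])cc2)c1`. As drawn, from left to right, this step is a rearrangement of an isocyanide to a nitrile. N6 bears a formal positive charge and has two neighbours, C8 and C3. C3 bears a formal negative charge, has N6 as its one neighbour, and carries no hydrogen. A triple bond joins N6 and C3. C8 belongs to a six-membered benzene ring, and the position across that ring from C8 holds a second benzene ring, linked through a single carbon-carbon bond. On this second ring a methoxy group stands meta to that link. No other substituent stands on either ring, and the two rings and the methoxy group are drawn alike on both sides of the arrow. Two bonds change in the step. C8-N6 breaks and C8-C3 forms, so the two-atom group on C8 keeps its atoms and changes the one attached to the ring. No atom enters or leaves, which makes reactant and product isomers. The triple bond between C3 and N6 is drawn on both sides of the arrow. New in the product is the cyano group on C8: C8 bears C3, C3 bears N6, N6 is the terminal atom, and the two formal charges are gone. Geometries from B3LYP-D3(BJ)/def2-SVP; on them electronic energies in the gas phase, barriers from the reactant at its lowest located minimum. Between B3LYP-D3(BJ)/def2-SVP and ωB97M-V/def2-TZVP this step's barrier moves by -4.8 kcal/mol: from 42.0 kcal/mol to 37.2 kcal/mol. The class's own record, 192 steps computed alike: a median move of -5.0 kcal/mol, eight of ten from -5.7 kcal/mol to -4.8 kcal/mol: this step lies at the upper edge of that span. The barrier at B3LYP-D3(BJ)/def2-SVP with the class's median added came within 0.7 kcal/mol of the barrier at ωB97M-V/def2-TZVP in eight of ten or more of these steps: allow for as much on a next step of the class. For this step the sum is 37.0 kcal/mol and the barrier at ωB97M-V/def2-TZVP 37.2 kcal/mol: 0.2 kcal/mol apart, within the allowance.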